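Notes to self on this one step. The bonds to sort out in `CC(=O)[N-:4]/[N+:7](C)=[N:2]/C1CC1.C[CH:5]=[CH2:9]>>CC(=O)[N:4]1[N:7](C)[N:2](C2CC2)[CH2:9][C@@H:5]1C` are N2-C9 and N4-C5, which both form, and N2-N7 and C9-C5, which each drop to a single bond. Nothing breaks outright: those last two atom pairs stay joined on the product side. The first molecule is `CC(=O)[N-]/[N+](C)=N/C1CC1`, the second is propene, `C=CC`, and the product is `CC(=O)N1[C@@H](C)CN(C2CC2)N1C`. As drawn, from left to right, this step is a 1,3-dipolar cycloaddition of an azimine to an alkene.

Start by walking along the three-nitrogen chain of the first molecule. N4 is at one end. It carries the formal negative charge and the acetyl group, with the carbonyl carbon bonded straight to it. N7 is the middle atom, carrying the formal positive charge and a methyl group. N2 is at the other end, double-bonded to N7, and it bears the cyclopropyl group through one of that ring's carbons. The two ends of the chain therefore carry different groups: acetyl on N4, cyclopropyl on N2. N7 picks up no new bond in this step; it keeps its two nitrogen neighbours and its methyl group.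

Now the alkene. C5 and C9 are its two double-bonded carbons. C9 is the methylene end, with two hydrogens and no other group. C5 has one hydrogen and the methyl group, so the two alkene ends differ by that methyl. The pairing as drawn pUts N2 on the methylene end C9 and N4 on the methyl-bearing C5. In the product, then, the nitrogen with the acetyl group sits next to the carbon with the methyl group.

The product is a saturated five-membered ring of three nitrogens and two carbons. Going round it: N4, N7, N2, C9, C5, and back to N4. Each ring atom keeps what it had: acetyl on N4, methyl on N7, cyclopropyl on N2, two hydrogens on C9, and methyl plus one hydrogen on C5. The formal charges on N4 and N7 are gone from the drawing, and C5 is now a stereocentre, drawn with one configuration. The transition state of this step has the endo shape.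

Energies are electronic, at B3LYP-D3(BJ)/def2-SVP in the gas phase, counted from the complex of the two partners; how far a bond has come means the share made of its change in Wiberg bond order between the path's two ends. 14.7 kcal/mol is the barrier, -30.2 kcal/mol the reaction energy. At the saddle point N2-C9 measures 2.08 Å (bond order 0.42) and N4-C5 measures 2.14 Å (bond order 0.35). At the saddle point the two forming bonds have come 39% of their way on the mean; its class, 45 steps computed alike, has a median of 39%, with eight of ten from 35% to 41%: this step lies inside that span. Halved at the median of their reaction energies, -26.9 kcal/mol, these steps show a median of 38% at the saddle points of the more downhill half and of 40% in the other half: in this class the bonds have come less far at the saddle points of the more downhill steps; this step is of the more downhill half. Over 87 classes computed alike the classes' saddle points lie at a median of 27% in the most downhill third of the classes, by their median reaction energies (-107.9 kcal/mol to -31.5 kcal/mol), of 39% in the middle third and of 51% in the third at the uphill end (-9.5 kcal/mol to +39.7 kcal/mol); this step's class, at -26.9 kcal/mol, stands in the middle third; for related steps textbooks know this direction, the more downhill the earlier the saddle point, as the Hammond postulate. A next step of this step's class has 4 points to allow for around the class's median: eight of ten or more of its steps keep within that; less far the more downhill that next step is.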